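`C/[N+:5]([CH2-:4])=[CH:6]/C#N.C1CC1[CH:1]=[CH2:9]>>C[N:5]1[CH2:4][C@@H:1](C2CC2)[CH2:9][C@H:6]1C#N`

`C/[N+:5]([CH2-:4])=[CH:6]/C#N.C[CH:1]=[CH2:9]>>C[N:5]1[CH2:4][C@H:1](C)[CH2:9][C@@H:6]1C#N`

One class holds both reactions shown: taken from left to right as drawn, either one is a 1,3-dipolar cycloaddition of an azomethine ylide to an alkene.

Same in both members: the left-hand side holds the azomethine ylide, with a methyl group on the positive N5, the negative formal charge on the methylene end C4, and a double bond from N5 to C6, which bears the cyano group. Next to it stands a terminal alkene with its double bond at C9-C1, C9 being the unsubstituted end. The right-hand side is one molecule, built on a five-membered ring of N5, C4, C1, C9 and C6. Two bonds form, the same two in each member: C6-C9 and C4-C1. C9-C1 drops to a single bond. The double bond at N5 is also single on the right-hand side, and both formal charges are gone. The one group that changes is the one on C1: a cyclopropyl group, a three-membered carbon ring attached through one of its carbons, in the cyclopropyl member, and a methyl group in the methyl member. On the left-hand side this group sits directly on the alkene carbon C1, an atom whose bonds change. On the right-hand side it sits on that same atom, now a ring carbon bonded to C4 and C9.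

Lower means further towards the negative; at 1.0 kcal/mol or less apart, two reaction energies are too close to call; for both members the reaction energy is taken between the separate, relaxed molecules of the two sides, right-hand side less left-hand side; the reaction energies compared are electronic ones, from the single level B3LYP-D3(BJ)/def2-SVP; in the solvent model no structure is relaxed again: reactants and products stand as optimised in the gas phase.

For the reaction energy in the gas phase the calculation returns -58.3 kcal/mol for the cyclopropyl member and -56.5 kcal/mol for the methyl member, so that the cyclopropyl member lies 1.8 kcal/mol lower.

Taken in a conductor-like polarizable continuum model of acetonitrile, the reaction energy is -53.0 kcal/mol in the cyclopropyl member's case and -51.5 kcal/mol in the methyl member's; the difference comes to 1.5 kcal/mol, and the lower value belongs to the cyclopropyl member.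

The difference, the methyl member's reaction energy less the cyclopropyl member's, is what a formal exchange would cost or give: the methyl member's reaction forwards together with the cyclopropyl member's backwards.

The step from the gas phase to the conductor-like model of acetonitrile changes the reaction energy of the cyclopropyl member by +5.3 kcal/mol and that of the methyl member by +5.0 kcal/mol: the difference goes from +1.8 kcal/mol to +1.5 kcal/mol, a change of 0.3 kcal/mol.

The count for this class covers 381 pairs built from 354 reactions: the median shift of a reaction energy is 4.3 kcal/mol in size, the median change of a difference 0.5 kcal/mol; eight in ten differences change by 1.0 kcal/mol or less; of 298 pairs with a lower member in the gas phase, that member is still the lower in the conductor-like model of acetonitrile in 280, the other one in none, and the call is too close in 18; this pair was itself counted.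

For a pair of the class that was not counted, carry the difference in the gas phase over unchanged; eight times out of ten the difference in the conductor-like model of acetonitrile lies within 1.0 kcal/mol of that; of the 298 ranked pairs the ranking survives in 280; for a single reaction energy the median shift is 4.3 kcal/mol, two times the difference's 0.5 kcal/mol or more; what is measured is the change of medium, not the error of the continuum model.

Carried over unchanged, this pair's difference would be off by 0.3 kcal/mol, within the 1.0 kcal/mol allowed; the cyclopropyl member stays the lower member, in the gas phase and in the conductor-like model of acetonitrile.

How often such an estimate holds was counted on some computed cases of the class; for further cases it may hold less often.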